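On seeing `c1ccnnc1` set against `N1=N[C@H]2[C@H]3[C@@H]1[C@@H]23`, the forecaster thought at once of what the six-membered ring would have to give up. As drawn, the step is `[n:8]1[n:6][cH:1][cH:7][cH:2][cH:5]1>>[N:8]1=[N:6][C@@H:1]2[C@@H:2]3[C@H:5]1[C@H:7]23`. Two carbon-carbon bonds are new: C2-C1 forms and C5-C7 forms, each across the ring and each closing a three-membered ring. The four carbon atoms end up joined among themselves in a bicyclic unit, while N8 and N6 stay neighbours and carry a double bond in the product. No bond of the drawn reactant is broken.

The forecaster reasoned that the cyclic stabilization of the reactant would be lost entirely and that nothing in the product would make up for it. The product was therefore expected to lie high above the reactant. The forecaster argued that the ring should pucker and the carbon atoms should pyramidalize before either new bond could pay anything back. The barrier was expected to be the energy of reaction plus a small further hump. From the same argument the forecaster inferred that the transition state should be late and should look like the product.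

On the two new bonds, the forecaster held that they should not close evenly in what it mistook for an unsymmetrical ring; the ring is in fact symmetrical, with C1 equivalent to C5 and C2 to C7. C5 stands next to N8, and the forecaster thought that its pi electrons would be drawn partly toward the nitrogen. It reasoned that C5-C7 should therefore trail and that C2-C1 should be close to its final length. The second contact was expected to be still long yet clearly engaged.

Now the calculation, geometry before energy. The saddle point that it locates has a single imaginary frequency of 595i cm-1, and it shows C2-C1 at 1.76 Å and C5-C7 at 2.12 Å at the transition state. For reference, the optimized product has a C2-C1 distance of 1.51 Å at the product end of the path. A convention is needed for the electronic side: by bond order is meant the Wiberg bond order in the IAO basis, by charge the IAO charge. On that footing the calculation gives a bond order of 0.61 for C2-C1 at the transition state and a bond order of 0.37 for C5-C7. Counted as progress, C2-C1 stands at 64% of its change in bond order, while C5-C7 stands at 39% of its change in bond order. The motion across the saddle point is shared unevenly, in that C2-C1 makes up 72% of the stretching of the two forming bonds in the imaginary mode. As for the course of the whole event, the path runs in one stage, and along the path C5-C7 lags behind C2-C1. The calculation further finds that on average the two forming bonds stand at 52% of their change in bond order at the transition state.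

The energies need their convention as well: energies are given in electronic energy at B3LYP-D3(BJ)/def2-SVP in the gas phase, unless something else is named, and a barrier is counted from the minimum at the reactant end of the path. The calculation gives a barrier of 92.5 kcal/mol in electronic energy above the minimum at the reactant end of the path at B3LYP-D3(BJ)/def2-SVP in the gas phase. For the two ends of the path it gives a reaction energy of 61.5 kcal/mol in electronic energy between the minima at the two ends of the path at B3LYP-D3(BJ)/def2-SVP in the gas phase. At this level, the hump beyond the energy of reaction is larger than the small one that the forecaster expected.

The guesses can then be taken one at a time. For the bond on the side of C1, the blind forecast of 1.85 Å for C2-C1 at the transition state came out 0.09 Å too long, which counts as a hit. For the bond at C5, the forecast of 2.15 Å for C5-C7 came out 0.03 Å too long, which counts as a hit. On the height of the climb, the blind forecast of 88.0 kcal/mol for the barrier in electronic energy above the minimum at the reactant end of the path at B3LYP-D3(BJ)/def2-SVP in the gas phase came out 4.5 kcal/mol too low. On the place of the saddle point along the path, the blind forecast that the transition state would be late does not hold: this is a central transition state. B3LYP-D3(BJ)/def2-SVP puts this step's reaction energy too high: on the same geometries ωB97M-V/def2-TZVP gives +52.7 kcal/mol.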